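For the bonds that have to be made and broken, take the step as drawn: `C[N:1](C)[C:6][CH2:7]Oc1ccccc1>>C[N:1](C)/[CH:6]=[CH:7]/Oc1ccccc1`. The step drawn here, read from left to right, is a 1,2-shift of hydrogen in a singlet carbene. H7-C6 is the bond to make and H7-C7 is the bond to break, and C7-C6 rises to a double bond in the same step. One molecule stands on each side, and the two are isomers, built from the same atoms. The left-hand molecule is a neutral carbene with its carbene centre at C6. That carbon bears no hydrogen and has two bonds, one to the nitrogen N1 of a dimethylamino group and one to C7. C7 is a methylene carbon: it holds H7, a second hydrogen and the oxygen of a phenoxy group. The right-hand molecule is an alkene with a heteroatom at each end of its double bond. C6 holds the former H7 and the dimethylamino group on this side, and C7 holds one hydrogen and the phenoxy group. The product is drawn with the nitrogen and the oxygen trans across C7-C6. The geometries, the harmonic frequencies and the energies all come from one level, B3LYP-D3(BJ)/def2-SVP in the gas phase; a reaction energy here is the product side's energy less the reactant side's, taken between the reactant and the product, each at its lowest located minimum; throughout this class one molecule becomes another; 298.15 K, every species an ideal gas at 1 atm. The correction of this step is -0.4 kcal/mol: its reaction energy is -31.3 kcal/mol in electronic energy and -31.7 kcal/mol in free energy. By itself the entropy term is -0.6 kcal/mol: no molecule is gained or lost, so little free motion is traded for vibration or back; beside the entropy term stands +0.2 kcal/mol of zero-point energy and thermal enthalpy. Over 14,077 computed steps of every class in which one molecule becomes another (up to 26 non-hydrogen atoms), the middle one of the corrections is 0.0 kcal/mol; four in five stay between -1.7 kcal/mol and +2.8 kcal/mol; for any such step of a class not counted here the electronic reaction energy stands as the estimate; margin 2.8 kcal/mol. The 117 steps counted for this class have their median correction at +1.7 kcal/mol, and four in five of the corrections lie between +0.3 kcal/mol and +2.8 kcal/mol; this step lies under that range. To estimate the reaction energy in free energy of a further step of this class, add 1.7 kcal/mol to its electronic reaction energy and allow 1.4 kcal/mol (how far that range reaches from its median); such a margin covers the correction alone and says nothing of how accurate either reaction energy is. Worked on this step, the rule by the count of molecules keeps -31.3 kcal/mol; computed: -31.7 kcal/mol; 0.4 kcal/mol apart, inside the count's margin of 2.8 kcal/mol. The class's rule, worked likewise: -31.3 kcal/mol plus 1.7 kcal/mol gives -29.6 kcal/mol, 2.1 kcal/mol from the computed -31.7 kcal/mol, outside the class's margin of 1.4 kcal/mol; here the coarser rule comes nearer.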